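Which bonds have to be made and broken can be read from the labelled equation `C[S:6]c1ccoc1.Fc1cc(F)cc([C:8](=[O:2])[O:4][OH:9])c1>>C[S@@:6](c1ccoc1)=[O:9].Fc1cc(F)cc([C:8]([OH:2])=[O:4])c1`. Two bonds form, S6-O9 and H9-O2, and two break, O9-H9 and O9-O4. Two further bonds change their order: O4-C8 rises to a double bond and C8-O2 drops to a single bond.

The sulfur partner is a thioether built on furan, a five-membered ring of four carbons and one oxygen. Its S6 carries a methyl group and is attached to a ring carbon that has no bond to the ring oxygen. The other partner is a peroxy acid. Its C8 stands on a benzene ring, and two fluorine atoms sit meta to the ring carbon that bears C8. C8 carries O2 as a carbonyl oxygen and O4 as a singly bonded oxygen; O4 is bound to O9, and O9 to H9.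

Reading the two sides against each other gives the movement of the atoms. O9 leaves O4 and ends on S6, and the drawn product is a sulfoxide with a defined configuration at sulfur, in which S6 has the methyl group, the furan ring and O9 as its three neighbours. H9 leaves O9 and ends on O2. The other product is a carboxylic acid: O2, the carbonyl oxygen of the peroxy acid, now bears H9 as the hydroxyl oxygen, while O4, once the link to O9, is the carbonyl oxygen. The two oxygens on C8 therefore exchange their roles. Counting neighbours gives a check on this: S6 goes from two to three, O2 from one to two, O4 from two to one and O9 from two to one, while C8 keeps three. The fluorine atoms stand on ring carbons that bear no label, and neither ring appears among the bonds that change.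

How high is the barrier to this transfer of O9 and H9?

Energies are electronic, at B3LYP-D3(BJ)/def2-SVP; the barrier is counted from the complex of the two partners; each number in a solvent rests on single points at the gas-phase geometries and is set against the gas phase; 0.5 kcal/mol or less counts as about the same. For the passage of O9 from O4 to S6, the calculation gives a barrier of 12.3 kcal/mol in the gas phase. With the conductor-like model, acetonitrile lowers the barrier by 2.0 kcal/mol; toluene lowers it by 1.1 kcal/mol. With SMD, acetonitrile lowers the barrier by 1.2 kcal/mol; toluene lowers it by 0.7 kcal/mol. For acetonitrile SMD leaves the barrier 0.8 kcal/mol above the conductor-like model's, the larger of the two gaps between the models. Charges are IAO charges. The named atoms are S6 of the thioether and C8, O2, O4, O9 and H9 of the peroxy acid, and at them S6-O9 and H9-O2 form, O9-H9 and O9-O4 break, O4-C8 rises to a double bond and C8-O2 drops to a single bond. Signs aside, the named atoms bear 0.62 e more charge at the transition state than at the reactant end of the path. Take 100 steps computed alike whose named atoms bear over 0.10 e more charge, signs aside, at the transition state: acetonitrile in the conductor-like model lowers the barrier in 62 of them, leaves it about the same in 21 and raises it in 17; this step is among the 62 with the lower barrier; in SMD acetonitrile lowers this step's barrier.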